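`C[C@@H:4](c1ncco1)[C:1](=O)[CH:2]=[N+:8]=[N-:9]`

Bond C4-C2 has to be made, and bonds C4-C1 and C2-N8 have to be broken, in `C[C@@H:4](c1ncco1)[C:1](=O)[CH:2]=[N+:8]=[N-:9]>>C[C@@H:4](c1ncco1)[CH:2]=[C:1]=O.[N:8]#[N:9]`. The step drawn here, read from left to right, is a Wolff rearrangement.

What is the reactant? It is the diazoketone `C[C@H:4]([C:1](=O)[CH:2]=[N+:8]=[N-:9])c1ncco1`. The carbonyl carbon C1 bears its oxygen and stands between C4 and C2. C2 bears one hydrogen and is joined to N8 by a double bond as drawn. N8 carries a formal positive charge and is doubly bonded to N9, which carries a formal negative charge.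

What sits at C4? This carbon is a stereocentre. Besides C1 it bears a methyl group, a hydrogen and an oxazole ring. That ring has five atoms and is attached through its carbon between the ring oxygen and the ring nitrogen. The methyl group, the hydrogen and the ring keep their bonds to C4 in this step.

What changes at each reacting atom? At C4, C4-C1 breaks and C4-C2 forms, so C4 exchanges one carbon partner for the carbon next to it. At C2, C2-N8 breaks, and C1-C2 rises to a double bond. Between the two nitrogen atoms, N8-N9 rises to a triple bond.

What is new in the products? One is the nitrogen molecule `N#N`, and the other is the ketene `C[C@H:4]([CH:2]=[C:1]=O)c1ncco1`. In the ketene, C2 bears C4 and its hydrogen, and C1 bears C2 and the oxygen, with a double bond to each. C4 is drawn with the same sense of chirality, C2 standing in the place of C1.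

Geometries from B3LYP-D3(BJ)/def2-SVP; on them electronic energies in the gas phase, barriers from the reactant at its lowest located minimum. 44.5 kcal/mol at B3LYP-D3(BJ)/def2-SVP, 35.3 kcal/mol at ωB97M-V/def2-TZVP: this step's barrier moves by -9.2 kcal/mol between the two. The class's own record, 97 steps computed alike: a median move of -10.2 kcal/mol, eight of ten from -11.1 kcal/mol to -8.2 kcal/mol: this step lies inside that span. For a next step of this class computed alike: add the class's median to the barrier at B3LYP-D3(BJ)/def2-SVP and allow for 2.0 kcal/mol: so near the sum came to the barrier at ωB97M-V/def2-TZVP in eight of ten or more of these steps. For this step too the sum came within the allowance: 34.3 kcal/mol, 1.0 kcal/mol from its barrier at ωB97M-V/def2-TZVP.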